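`C[N:9]=[C:2]=Nc1ncco1.C[C:8](=[O:5])[OH:3]`

The one change is a single group on the carbodiimide: oxazol-2-yl in one member, 4-chlorophenyl in the other. Everything else is the same, with a methyl group on N9 and acetic acid as the partner. The oxazol-2-yl member, with its reacting atoms numbered, is drawn as `C[N:9]=[C:2]=Nc1ncco1.C[C:8](=[O:5])[OH:3]>>C[NH:9]/[C:2](=N/c1ncco1)[O:5][C:8](C)=[O:3]`. The 4-chlorophenyl member starts from `CN=C=Nc1ccc(Cl)cc1` and the same acid.

As drawn, C2-O5 forms, N9-H3 forms and O3-H3 breaks. N9-C2 drops to a single bond, O5-C8 drops to a single bond, and C8-O3 rises to a double bond. The swapped group is bonded to none of the atoms that carry these labels. It stands on the other nitrogen of C2, and that nitrogen gains no bond of its own, so the group sits one atom removed from a reacting carbon. What does the swap do to the barrier? Where does the hydrogen stand at the transition state in each member, and how close has O5 come to C2?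

Unless the sentence names something else, read every energy as electronic energy at ωB97M-V/def2-TZVP on geometries from B3LYP-D3(BJ)/def2-SVP in the gas phase and every barrier as measured from the separated molecules. As computed, from the 4-chlorophenyl member to the oxazol-2-yl member the barrier in electronic energy above the separated molecules at ωB97M-V/def2-TZVP//B3LYP-D3(BJ)/def2-SVP in the gas phase goes up by 2.2 kcal/mol, from 8.9 kcal/mol to 11.1 kcal/mol. With the geometry method alone, the barrier in electronic energy above the separated molecules at B3LYP-D3(BJ)/def2-SVP in the gas phase for the oxazol-2-yl member, 5.2 kcal/mol, is higher than that for the 4-chlorophenyl member, 1.9 kcal/mol.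

Now the two transition states, side by side. The swapped group stands one atom removed from C2. The bond to ask about now is C2-O5. In the optimised structures, C2-O5 at the transition state of the oxazol-2-yl member, 1.90 Å, is shorter than that bond at the transition state of the 4-chlorophenyl member, 2.08 Å. Then the hydrogen in transit between O3 and N9: how long is each of its two bonds? O3-H3 at the transition state of the oxazol-2-yl member, 1.16 Å, is shorter than that bond at the transition state of the 4-chlorophenyl member, 1.28 Å, and N9-H3 at the transition state of the 4-chlorophenyl member, 1.21 Å, is shorter than that bond at the transition state of the oxazol-2-yl member, 1.32 Å.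

Bond orders are Wiberg bond orders in the IAO basis, at B3LYP-D3(BJ)/def2-SVP. How far has each of the three bonds come in its change? Member by member: N9-H3, C2-O5 and O3-H3 are about equally far along at the transition state of the oxazol-2-yl member. At the transition state of the 4-chlorophenyl member, N9-H3 is further along than C2-O5, and at the transition state of the 4-chlorophenyl member, O3-H3 and N9-H3 are about equally far along. Taking the three bonds as a group, the mean share of their change in bond order that the three forming and breaking bonds have made at the transition state of the 4-chlorophenyl member, 45%, and that at the transition state of the oxazol-2-yl member, 40%, are about the same. How evenly do they change? The synchronicity at the transition state of the 4-chlorophenyl member, 0.79, is smaller than that at the transition state of the oxazol-2-yl member, 0.97. As for the place of the saddle point on the path, the transition state is central in both members.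

The step ends at the adduct in which O5 links C2 to the acetyl carbon C8 and N9 carries the former H3, for the oxazol-2-yl member `CN/C(=N/c1ncco1)OC(C)=O`. By the calculation, the reaction energy in electronic energy between the separate, relaxed molecules of the two sides at ωB97M-V/def2-TZVP//B3LYP-D3(BJ)/def2-SVP in the gas phase for the 4-chlorophenyl member, -19.2 kcal/mol, is higher than that for the oxazol-2-yl member, -23.2 kcal/mol.

Does the barrier go along with the O3-H3 distance at the transition state?

In this pair the lower barrier in electronic energy above the separated molecules at ωB97M-V/def2-TZVP//B3LYP-D3(BJ)/def2-SVP in the gas phase goes with the longer O3-H3 distance at the transition state.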